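`[H]/[O+:6]=[C-:1]\[CH:4]1C(O)=CC[C:5]1=O`

Two bonds carry this step: C1-C5 forms and C5-C4 breaks. The reactant is `[H]/[O+:6]=[C-:1]\[CH:4]1C(O)=CC[C:5]1=O`, a five-membered ring in which C4 carries, outside the ring, the carbon C1 that is bonded to O6. C5 is the ring carbonyl carbon next to C4.

What does the shift of C5 do to the skeleton? C5 leaves C4 and attaches to C1, while C1 stays joined to C4. C1 is thereby taken up into the ring, and the product `O=[C:5]1CC=C(O)[CH:4]=[C:1]1[OH:6]` is a six-membered ring. As drawn, C1-O6 drops to a single bond and C1-C4 rises to a double bond, so that O6 ends as a hydroxyl group on a ring carbon.

Which atoms take part at the saddle point? C1, C4 and C5, and there the reacting atoms form a ring of three atoms. The saddle point and the minima on both sides of it were optimised at B3LYP-D3(BJ)/def2-SVP in the gas phase.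

How high is the climb to that three-membered ring, and how does the number move when another level is applied to these structures? For the convention, what follows is electronic energy at B3LYP-D3(BJ)/def2-SVP in the gas phase wherever nothing else is named, with each barrier counted from the minimum at the reactant end of the path.

What does the dispersion term contribute? The calculation gives that at B3LYP-D3(BJ)/def2-SVP, in electronic energy, the D3(BJ) dispersion term moves the barrier, counted from the minimum at the reactant end of the path, by 0.6 kcal/mol, which counts as about the same.

What does the step to the other level with the other basis set do? Here the calculation gives that set against B3LYP-D3(BJ)/def2-SVP, M06-2X/def2-TZVP//B3LYP-D3(BJ)/def2-SVP lowers the barrier, counted from the minimum at the reactant end of the path, by 2.3 kcal/mol, both in electronic energy in the gas phase.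

With the shifts told, which barriers stand behind them? According to the calculations, the barrier in electronic energy above the minimum at the reactant end of the path in the gas phase, always with the saddle point and the minima on both sides as optimised at B3LYP-D3(BJ)/def2-SVP, comes to 17.7 kcal/mol at B3LYP-D3(BJ)/def2-SVP, 17.1 kcal/mol at B3LYP/def2-SVP and 15.4 kcal/mol at M06-2X/def2-TZVP.

Where does the path end in energy? At the geometry's own level the calculation gives a -52.2 kcal/mol reaction energy in electronic energy between the minima at the two ends of the path at B3LYP-D3(BJ)/def2-SVP in the gas phase. With the dispersion term left out it gives a -52.4 kcal/mol reaction energy in electronic energy between the minima at the two ends of the path at B3LYP/def2-SVP//B3LYP-D3(BJ)/def2-SVP in the gas phase. The third level gives a -51.9 kcal/mol reaction energy in electronic energy between the minima at the two ends of the path at M06-2X/def2-TZVP//B3LYP-D3(BJ)/def2-SVP in the gas phase.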